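Start with what sits where in the drawing. The dipole `C/[N+:8]([CH2-:3])=[CH:7]/[C:2](C)=O` has three atoms to watch: C3, a methylene end with the formal negative charge; N8 in the middle, with the formal positive charge and a methyl group; and C7, the other end, with one hydrogen and an acetyl group attached through its carbonyl carbon C2. The alkene `CO/[CH:6]=[CH:9]/C` has a methoxy group on C6, a methyl group on C9 and one hydrogen on each of those two carbons.

Two ends meet two ends, and that can happen in two ways. In `C/[N+:8]([CH2-:3])=[CH:7]/[C:2](C)=O.CO/[CH:6]=[CH:9]/C>>CO[C@@H:6]1[CH2:3][N:8](C)[C@H:7]([C:2](C)=O)[C@H:9]1C`, C7-C9 and C3-C6 form. The carbon with the acetyl group is then joined to the carbon with the methyl group, and the carbon with the methoxy group is joined to the methylene end. Going round that ring, the atoms run N8, C7, C9, C6, C3. In `C/[N+:8]([CH2-:3])=[CH:7]/[C:2](C)=O.CO/[CH:6]=[CH:9]/C>>CO[C@H:6]1[C@H:7]([C:2](C)=O)[N:8](C)[CH2:3][C@@H:9]1C`, C7-C6 and C3-C9 form instead. Now the acetyl carbon's neighbour is the carbon with the methoxy group, and the carbon with the methyl group is joined to the methylene end. That ring runs N8, C7, C6, C9, C3. In both orientations C6-C9 and C7-N8 each drop to a single bond. Each product is a five-membered ring holding one nitrogen.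

Path 1 and path 2 share the first set of bonds, path 3 and path 4 the second. Within each pair the two paths go by different names: path 1 and path 3 are endo, path 2 and path 4 are exo. The reference group is the methyl on the alkene, which for endo points to the side of the dipole's middle atom and for exo away from it. All four are s-cis at the carbonyl group on C7.

A chemist holding this drawing has a few open questions. How far has each new bond come at each transition state? How high is each barrier? Do the reaction energies go along with the barriers?

Take the bonds. The bond orders are of Wiberg's kind, in the IAO basis, at B3LYP-D3(BJ)/def2-SVP. On path 1, C7-C9 has covered 27% of the way to its product bond order at the transition state of path 1, and C3-C6 has covered 45% of the way to its product bond order. Path 2 makes the same two bonds: C7-C9 has covered 23% of the way to its product bond order at the transition state of path 2, and C3-C6 has covered 44% of the way to its product bond order. Now the other orientation. On path 3, C7-C6 has covered 19% of the way to its product bond order at the transition state of path 3, and C3-C9 has covered 48% of the way to its product bond order. On path 4, C7-C6 has covered 20% of the way to its product bond order at the transition state of path 4, and C3-C9 has covered 43% of the way to its product bond order.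

Next, the heights. What follows is electronic energy at ωB97M-V/def2-TZVP on geometries from B3LYP-D3(BJ)/def2-SVP in the gas phase, with each barrier counted from the separated molecules, wherever nothing else is named. In rising order of the barrier in electronic energy above the separated molecules at ωB97M-V/def2-TZVP//B3LYP-D3(BJ)/def2-SVP in the gas phase: path 4, 6.4 kcal/mol; path 3, 8.9 kcal/mol; path 2, 10.2 kcal/mol; path 1, 11.5 kcal/mol. The series covers a range of 5.1 kcal/mol between the lowest and the highest value of the barrier in electronic energy above the separated molecules at ωB97M-V/def2-TZVP//B3LYP-D3(BJ)/def2-SVP in the gas phase in the series.

Set path 3 and path 4 side by side: they make the same two bonds and differ as endo and exo. Here the barrier in electronic energy above the separated molecules at ωB97M-V/def2-TZVP//B3LYP-D3(BJ)/def2-SVP in the gas phase of path 4 lies 2.5 kcal/mol below that of path 3, and path 4 is favoured over path 3, of the paths computed. Path 2 and path 4 are both exo and differ in orientation: the barrier in electronic energy above the separated molecules at ωB97M-V/def2-TZVP//B3LYP-D3(BJ)/def2-SVP in the gas phase of path 2 lies 3.8 kcal/mol above that of path 4.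

What sets the four transition states apart? One question is how evenly the two new bonds grow on each path. In rising order of the synchronicity at the transition state: path 3, 0.56; path 4, 0.64, and path 2, 0.69, about the same; path 1, 0.75. Another is which bond has come further in each pair. For the first orientation, at the transition state of path 1, C3-C6 is further along than C7-C9, and C3-C6 is further along than C7-C9 at the transition state of path 2. For the second, at the transition state of path 3, C7-C6 is less advanced than C3-C9, and at the transition state of path 4, C3-C9 is further along than C7-C6. And where on the path do these structures stand? The transition state is early in all four paths.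

Now the products. Path 1 has a reaction energy of -54.6 kcal/mol in electronic energy between the separate, relaxed molecules of the two sides at ωB97M-V/def2-TZVP//B3LYP-D3(BJ)/def2-SVP in the gas phase on path 1. Path 2 has a reaction energy of -52.6 kcal/mol in electronic energy between the separate, relaxed molecules of the two sides at ωB97M-V/def2-TZVP//B3LYP-D3(BJ)/def2-SVP in the gas phase on path 2. Path 3 has a reaction energy of -53.9 kcal/mol in electronic energy between the separate, relaxed molecules of the two sides at ωB97M-V/def2-TZVP//B3LYP-D3(BJ)/def2-SVP in the gas phase on path 3. Path 4 has a reaction energy of -55.0 kcal/mol in electronic energy between the separate, relaxed molecules of the two sides at ωB97M-V/def2-TZVP//B3LYP-D3(BJ)/def2-SVP in the gas phase on path 4.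

Does the reaction energy go along with the barrier here?

Among the four paths, in three of the four pairs that differ in both, the lower barrier in electronic energy above the separated molecules at ωB97M-V/def2-TZVP//B3LYP-D3(BJ)/def2-SVP in the gas phase goes with the lower reaction energy between the separate, relaxed molecules of the two sides, in the other one with the higher; in two further pairs the barrier differs though the reaction energy does not.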